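`C[C:3](C)=[N:4][C:9](N)=[C:6](N)N`

Let me read the chain atom by atom. C3 carries two methyl groups and a double bond to N4. N4 has no substituent of its own and links C3 to C9. C9 sits in the middle, with one amino group and a double bond to C6. C6 carries two amino groups. So the methyl groups sit at one end of the chain and two amino groups at the other. I write the step down before I say anything about it: `C[C:3](C)=[N:4][C:9](N)=[C:6](N)N>>C[C:3]1(C)[N:4]=[C:9](N)[C:6]1(N)N`.

Now I count the changes. C6-C3 forms, and that new bond closes a four-membered ring. The ring holds C3, N4, C9 and C6. C9-N4 rises to a double bond. C9-C6 drops to a single bond. C3-N4 drops to a single bond. No bond breaks outright. I count two double bonds in the chain and one in the ring. In the drawn product, C3 is bonded to two methyl carbons, N4 and C6. C6 is bonded to two amino groups, C9 and C3. That much is bookkeeping, and I commit to it.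

What would one expect from the structures alone? The forecaster reasoned that the amino groups would push electron density onto C6, which is probably mistaken: only the group on C9 pushes that way, while those on C6 push toward C9. It reasoned that C3 would be the electrophilic end, activated by N4. It pictured the closure as an attack of one chain end on the other. That supposed push onto C6 was expected to lower the barrier. The four-membered ring was expected to cost energy against it, and the lost conjugation along the chain should cost energy as well. The forecaster concluded that the closure should be clearly uphill. It judged that the barrier should sit above an ordinary nucleophilic addition and below an unactivated diene closure. The forecaster reasoned that an uphill closure should have a transition state that looks like the product, which would make it late. It pictured one continuous event with no plateau in between.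

Now to the calculation. I fix my terms once. Unless something else is named, an energy here is an electronic energy at B3LYP-D3(BJ)/def2-SVP in the gas phase, and a barrier is counted from the minimum at the reactant end of the path. By bond order is meant the Wiberg bond order in the IAO basis.

Where on the path does the saddle point sit? The transition state lies at 38% of the stretch of the path in which the bonds change. I look at the new bond at that spot. At 38% of the stretch of the path in which the bonds change the electronic energy at B3LYP-D3(BJ)/def2-SVP in the gas phase is 33.3 kcal/mol above the minimum at the reactant end of the path, with C6-C3 at 2.26 Å (bond order 0.39).

How high is the climb, then? The calculation gives a barrier in electronic energy above the minimum at the reactant end of the path at B3LYP-D3(BJ)/def2-SVP in the gas phase that comes to 33.3 kcal/mol. Beside it stands a barrier in electronic energy above the minimum at the reactant end of the path at ωB97M-V/def2-TZVP//B3LYP-D3(BJ)/def2-SVP in the gas phase that comes to 34.4 kcal/mol. As to the height, the blind forecast of 32.0 kcal/mol for the barrier in electronic energy above the minimum at the reactant end of the path at B3LYP-D3(BJ)/def2-SVP in the gas phase came out 1.3 kcal/mol too low, which counts as a hit.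

And where does the transition state stand among the bond changes? The blind forecast that the transition state would be late does not hold: judged by how far the bond changes have come, the transition state is early.

Where along the stretch does the forming bond reach its midpoint? C6-C3 is half changed at 45% of the stretch of the path in which the bonds change.

I move on past the saddle point and read the same bond once more. At 99% of the stretch of the path in which the bonds change the electronic energy at B3LYP-D3(BJ)/def2-SVP in the gas phase is 12.3 kcal/mol above the minimum at the reactant end of the path, with C6-C3 at 1.66 Å (bond order 0.86). Careful here: the point at 99% of that stretch is not the path's end: its energy stands 8.7 kcal/mol above the minimum at the product end of the path. This step comes with a 3.6 kcal/mol reaction energy in electronic energy between the minima at the two ends of the path at B3LYP-D3(BJ)/def2-SVP in the gas phase.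

How many stages does the path have? The blind forecast that the path would run in one stage holds: the path has a single stage.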